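`C[C:3](C)=[C:8](O)/[C:1](C)=[C:6](/C)O`

The ring of reacting atoms at the saddle point of this step has four atoms, C3, C8, C1 and C6, and the step as drawn is `C[C:3](C)=[C:8](O)/[C:1](C)=[C:6](/C)O>>C[C:3]1(C)[C:8](O)=[C:1](C)[C:6]1(C)O`. The reactant has an open chain of four carbons. C3 carries two methyl groups and is double-bonded to C8, which bears a hydroxyl group. C8 is joined by a single bond to C1, which carries a methyl group, and C1 is double-bonded to C6, which bears a methyl group and a hydroxyl group. The two ends of this chain, C3 and C6, are the atoms that must meet. The C6-C3 bond forms and closes the ring. In the same step C8-C3 drops to a single bond, C8-C1 rises to a double bond, and C6-C1 drops to a single bond. The drawn product is a four-membered carbon ring in which C3 keeps both methyl groups.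

The saddle point and the minima on both sides were optimised at B3LYP-D3(BJ)/def2-SVP in gas phase. Two further levels, B3LYP/def2-SVP and M06-2X/def2-TZVP, enter as single points on those geometries. How high is the barrier to this ring closure at the level of the geometry? What do the two further levels give for the same saddle point, and how far do their numbers lie from the first one? What reaction energy goes with each?

Barriers are counted from the minimum at the reactant end of the path; unless something else is named they are given in electronic energy, in the gas phase, at B3LYP-D3(BJ)/def2-SVP. In the calculation, the ring closure has a barrier in electronic energy above the minimum at the reactant end of the path at B3LYP-D3(BJ)/def2-SVP in the gas phase that comes to 46.0 kcal/mol. The same path carries a reaction energy in electronic energy between the minima at the two ends of the path at B3LYP-D3(BJ)/def2-SVP in the gas phase that comes to 10.2 kcal/mol.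

The next level to take shares its basis set with the level of the geometry. On those geometries, the ring closure comes out with a barrier in electronic energy above the minimum at the reactant end of the path at B3LYP/def2-SVP//B3LYP-D3(BJ)/def2-SVP in the gas phase that comes to 47.0 kcal/mol. For the two ends of the path the companion figure is a reaction energy in electronic energy between the minima at the two ends of the path at B3LYP/def2-SVP//B3LYP-D3(BJ)/def2-SVP in the gas phase that comes to 10.8 kcal/mol.

The remaining level differs from the level of the geometry in functional and in basis set alike. For the ring closure the computed figure is a barrier in electronic energy above the minimum at the reactant end of the path at M06-2X/def2-TZVP//B3LYP-D3(BJ)/def2-SVP in the gas phase that comes to 49.4 kcal/mol. Its path has a reaction energy in electronic energy between the minima at the two ends of the path at M06-2X/def2-TZVP//B3LYP-D3(BJ)/def2-SVP in the gas phase that comes to 8.1 kcal/mol. Set against the starting figure for this one saddle point, going from B3LYP-D3(BJ)/def2-SVP to M06-2X/def2-TZVP//B3LYP-D3(BJ)/def2-SVP, in electronic energy in the gas phase, raises the barrier, counted from the minimum at the reactant end of the path, by 3.4 kcal/mol.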